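The bonds to be made and broken can be read from `c1cc(/[CH:9]=[CH:4]/[CH2:3][B:1]2OCCO2)ccn1>>c1cc([C@@H:9]([CH:4]=[CH2:3])[B:1]2OCCO2)ccn1`: B1-C9 forms, and B1-C3 breaks. As drawn, from left to right, this step is a 1,3-borotropic shift of an allylboron compound. The reactant, `[CH:4](=[CH:9]\c1ccncc1)/[CH2:3][B:1]1OCCO1`, has a chain of three carbons that runs from the methylene carbon C3 through C4 to C9. The double bond of this chain joins C4 and C9, with C3 and the pyridine ring trans across it. C9 carries a hydrogen and that pyridine ring, attached at the ring position opposite the nitrogen. B1 stands in a five-membered ring with two oxygens and a bridge of two carbons, and its third bond goes to C3. The product, `[CH2:3]=[CH:4][C@@H:9]([B:1]1OCCO1)c1ccncc1`, has B1 on C9. In this molecule C9 bears four different groups, namely hydrogen, the pyridine ring, B1 and C4, and it is a stereocentre, drawn as one configuration. C3-C4 rises to a double bond, and C4-C9 drops to a single bond. C3 is the terminal methylene carbon of the resulting vinyl group. Each reaction energy is taken between the reactant and the product, each at its lowest located minimum; electronic energies in the gas phase are used throughout; both levels are run on one set of geometries, from B3LYP-D3(BJ)/def2-SVP. At B3LYP/def2-SVP this step's reaction energy is 8.0 kcal/mol; at B3LYP-D3(BJ)/def2-SVP it is 6.0 kcal/mol, a shift of -2.0 kcal/mol. Within the class, over 211 counted steps, the same change of level shifts the reaction energy by -1.9 kcal/mol in the median, by -2.9 kcal/mol to -0.8 kcal/mol in eight of ten; this step, one of those counted, lies inside that span. As to a further step of the class, the estimate of the reaction energy at B3LYP-D3(BJ)/def2-SVP is the value at B3LYP/def2-SVP less 1.9 kcal/mol; 1.1 kcal/mol is the margin, that span's farthest reach from its median; it is the shift's spread that the margin measures: how near either level comes to the true value is another matter. Applied to this step, the rule turns 8.0 kcal/mol into 6.1 kcal/mol (less 1.9 kcal/mol); at B3LYP-D3(BJ)/def2-SVP the calculation gives 6.0 kcal/mol, a gap of 0.1 kcal/mol, inside the margin.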